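`FC(F)(F)c1ccc(/[CH:5]=[CH:7]/[CH2:4][SiH3:1])cc1>>FC(F)(F)c1ccc([C@@H:5]([CH:7]=[CH2:4])[SiH3:1])cc1`

`C[Si](C)(C)O/[CH:5]=[CH:7]/[CH2:4][SiH3:1]>>C[Si](C)(C)O[C@H:5]([CH:7]=[CH2:4])[SiH3:1]`

As drawn, from left to right, either reaction is a 1,3-silyl shift of an allylsilane.

The single change between the two structures is the group on C5. In the 4-(trifluoromethyl)phenyl member, C5 carries a benzene ring directly, with the trifluoromethyl group on the ring carbon opposite the point of attachment. In the trimethylsiloxy member, C5 carries an oxygen atom, and that oxygen carries a silicon atom with three methyl groups. The rest of the reactant is common to both: C5 is doubly bonded to C7, the double bond is drawn trans, C7 is joined to the methylene carbon C4, and C4 bears Si1, a silicon atom with three hydrogens. In both reactions the Si1-C5 bond forms and the Si1-C4 bond breaks, while C7-C5 drops to a single bond and C4-C7 rises to a double bond. The new bond to silicon thus forms on the very atom that bears the changed group. Each product has a terminal vinyl group made up of C7 and C4, and its C5 is a stereocentre with four different substituents: hydrogen, the silyl group, that vinyl group and the group that varies.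

Which barrier is the lower is said only for gaps over 1.0 kcal/mol; no structure is optimised anew for either level: the geometries are those of B3LYP-D3(BJ)/def2-SVP; every barrier below is an electronic energy in the gas phase; the zero of both barriers is the reactant at its lowest located minimum.

At B3LYP-D3(BJ)/def2-SVP the calculation gives 47.5 kcal/mol for the 4-(trifluoromethyl)phenyl member and 55.5 kcal/mol for the trimethylsiloxy member; the 4-(trifluoromethyl)phenyl member's is the lower by 8.0 kcal/mol.

For the 4-(trifluoromethyl)phenyl member the barrier at B3LYP-D3(BJ)/def2-TZVP is 46.2 kcal/mol, for the trimethylsiloxy member it is 53.8 kcal/mol; the gap is 7.6 kcal/mol, and the lower barrier is the 4-(trifluoromethyl)phenyl member's.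

From B3LYP-D3(BJ)/def2-SVP to B3LYP-D3(BJ)/def2-TZVP the 4-(trifluoromethyl)phenyl member's barrier moves by -1.3 kcal/mol and the trimethylsiloxy member's by -1.7 kcal/mol; the gap between the two, counted as the trimethylsiloxy member's barrier less the 4-(trifluoromethyl)phenyl member's, changes from +8.0 kcal/mol to +7.6 kcal/mol, by 0.4 kcal/mol.

Taking the counted pairs of the class together, 245 pairs of 186 reactions, 1.3 kcal/mol is the median size of a barrier's move and 0.1 kcal/mol that of a gap's; eight of ten gaps move by 0.4 kcal/mol or less; where the gap is called at B3LYP-D3(BJ)/def2-SVP, in 158 pairs, the order holds at B3LYP-D3(BJ)/def2-TZVP in 149, turns in none and is too close to call in 9; this pair is among those counted.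

When a further pair of the class is taken up, the gap at B3LYP-D3(BJ)/def2-TZVP is estimated as the gap at B3LYP-D3(BJ)/def2-SVP, plus or minus 0.4 kcal/mol in eight cases of ten; the barriers themselves move at least twice as far: 1.3 kcal/mol in the median against 0.1 kcal/mol; the 0.4 kcal/mol comes from the spread of the gaps' moves and says nothing of the error of either level.

This pair's own move of the gap, 0.4 kcal/mol, lies within the 0.4 kcal/mol that covers eight cases of ten; the pair's order holds: the 4-(trifluoromethyl)phenyl member has the lower barrier at B3LYP-D3(BJ)/def2-SVP and at B3LYP-D3(BJ)/def2-TZVP.

How often such an estimate holds was counted on some computed cases of the class; for further cases it may hold less often.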